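Let us put the step on the board and look at it for a while: `C[C:3](=O)[NH:9][CH:1](N)[CH:7](C)C>>C[C:3](=O)[CH:7](C)C.[H]/[N:9]=[CH:1]\N`. The forecaster pictured a shift of an alkyl group, with C7 leaving C1 and attaching to C3.

We start by reading the drawing. On the left, C1 carries an amino group, a hydrogen, the isopropyl carbon C7 and the nitrogen N9, and N9 is joined to the carbonyl carbon C3. On the right we have two molecules: a ketone with C7 now on C3, and a small fragment that holds C1 and N9 in a carbon-nitrogen double bond, with the amino group still on C1. So C7-C3 forms, C7-C1 and C3-N9 break, and C1-N9 rises to a double bond. The reacting atoms C1, N9, C3 and C7 form a ring of four atoms at the transition state.

The forecaster reasoned that a four-centre migration would be electronically unfavourable, since the migrating carbon would carry a partly made and a partly broken bond at once. It thought that the isopropyl carbon and the amino group on C1 would help somewhat. The forecaster judged that these aids would offset only part of the cost. At the transition state the forecaster expected C7-C1 to be stretched and C7-C3 to be not yet as short, with the breaking bond the shorter of the two. The forecaster reasoned that bond breaking and bond making would be nearly balanced in a symmetrical bridge, and it concluded that the transition state would be central.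

Now we turn to the height of the climb. Barriers are counted from the minimum at the reactant end of the path; unless something else is named they are given in electronic energy, in the gas phase, at B3LYP-D3(BJ)/def2-SVP. The calculation gives a barrier of 84.5 kcal/mol in electronic energy above the minimum at the reactant end of the path at B3LYP-D3(BJ)/def2-SVP in the gas phase. The blind forecast of 47.0 kcal/mol for the barrier in electronic energy above the minimum at the reactant end of the path at B3LYP-D3(BJ)/def2-SVP in the gas phase was 37.5 kcal/mol too low. The step as a whole carries an 18.2 kcal/mol reaction energy in electronic energy between the minima at the two ends of the path at B3LYP-D3(BJ)/def2-SVP in the gas phase.

Next, let us draw in the distances, beginning with the new carbon-carbon bond. The ketone holds C7-C3 at 1.53 Å at the product end of the path. In the optimised saddle point we find C7-C3 at 2.20 Å at the transition state. The forecast of 2.18 Å for C7-C3 was 0.02 Å too short, which counts as a hit.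

Now the bond that is being given up. The reactant has C7-C1 at 1.55 Å at the reactant end of the path, and the saddle point has C7-C1 at 2.49 Å at the transition state. The forecast of 2.10 Å for C7-C1 was 0.39 Å too short. Setting the two side by side on the board, C7-C3 at the transition state, 2.20 Å, is shorter than C7-C1, 2.49 Å. The forecaster's guess that the breaking bond would be the shorter of the two does not hold.

The amide link is the remaining bond to measure. Here the reactant shows C3-N9 at 1.36 Å at the reactant end of the path, and the saddle point shows C3-N9 at 1.55 Å at the transition state.

How far has each bond come? We need one more convention on the board: the bond orders are of Wiberg's kind, in the IAO basis and the charges are IAO charges. At the saddle point we count C7-C3 with a bond order of 0.38 at the transition state, C7-C1 with a bond order of 0.20 and C3-N9 with a bond order of 0.77. Beside them stands C1-N9 with a bond order of 1.29.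

Let us write the progress of each bond in turn. C7-C3 has made 39% of its change in bond order. C7-C1 has made 80% of its change in bond order. C3-N9 has made 38% of its change in bond order. Comparing the bond that leaves C1 with the other two, C7-C1 is further along than C7-C3 at the transition state, and C7-C1 is further along than C3-N9 at the transition state. The bridge is thus less balanced than the forecaster expected, with bond breaking at C7 ahead of bond making.

Now the sequence along the reaction coordinate. Along the path C7-C1 changes before C3-N9, and along the path the bonds change in one stage. The three forming and breaking bonds have made 52% of their change in bond order on average at the transition state, and the bonds show a synchronicity of 0.74 at the transition state.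

That leaves the look of the saddle point as a whole. The blind forecast that the transition state would be central holds: the transition state is central.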